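`[Cl:6][C:5][Cl:2].CC(C)(CC#N)[C:8]#[CH:1]`

Let us start with what sits on each atom in the drawing. C5 carries two chlorines and nothing else. C1 is the terminal alkyne carbon and bears a hydrogen. C8 is the other alkyne carbon, and it bears a quaternary carbon with two methyl groups and a cyanomethyl arm.

On the board we write the step as `[Cl:6][C:5][Cl:2].CC(C)(CC#N)[C:8]#[CH:1]>>CC(C)(CC#N)[C:8]1=[CH:1][C@@:5]1([Cl:6])[Cl:2]`. The step drawn here, read from left to right, is an addition of a singlet carbene to an alkyne (a cyclopropene forms). Two bonds form, C5-C1 and C5-C8. The drawn product holds a three-membered ring.

What should we look for before any number? The forecaster reasoned that C5 would add to both alkyne carbons in a single stage, with no intermediate. The forecaster reasoned that C1 would be the more open carbon and slightly richer in pi density. It thought C8 would be shielded by its substituent. It expected C5-C1 to change before C5-C8. The forecaster argued that the chlorine lone pairs would feed the empty orbital on C5 and make the carbene less reactive. Alkynes should also be somewhat less reactive toward carbenes, and the forecaster concluded that a barrier would stand in the way. The forecaster concluded that the energy released should keep the transition state early.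

Now we walk along the path. The level is B3LYP-D3(BJ)/def2-SVP in the gas phase and the energies are given in electronic energy, unless something else is named; a barrier is counted from the complex of the two partners. The bond orders are of Wiberg's kind, in the IAO basis.

Let us keep our eyes on C5-C1 and C5-C8. 1% into the stretch of the path in which the bonds change, the electronic energy at B3LYP-D3(BJ)/def2-SVP in the gas phase stands at 1.2 kcal/mol above the complex of the two partners; C5-C1 is 2.90 Å long (bond order 0.08), C5-C8 is 2.68 Å long (0.06).

How high is the transition state? In the calculation the climb comes out as a 6.6 kcal/mol barrier in electronic energy above the complex of the two partners at ωB97M-V/def2-TZVP//B3LYP-D3(BJ)/def2-SVP in the gas phase. Beside it stands a 3.3 kcal/mol barrier in electronic energy above the complex of the two partners at B3LYP-D3(BJ)/def2-SVP in the gas phase. The blind forecast of 11.0 kcal/mol for the barrier in electronic energy above the complex of the two partners at B3LYP-D3(BJ)/def2-SVP in the gas phase lies 7.7 kcal/mol over the calculated value.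

Where does the transition state lie? The transition state comes at 34% of the stretch of the path in which the bonds change. The blind forecast that the transition state would be early holds: the two forming bonds have made 24% of their change in bond order at the transition state, on average: by that measure (under 40% early, over 60% late) it is early; where it lies on the way, in per cent of the stretch, is another measure.

Do the two new bonds change together or one after the other? C5-C1 reaches half of its change at 53% of the stretch of the path in which the bonds change, and C5-C8 reaches half of its change at 48% of that stretch. At the transition state, C5-C8 and C5-C1 are about equally far along. On the sequence of the two bonds, the blind forecast that C5-C1 would change before C5-C8 along the path has the numbers leaning against it: they put C5-C8 ahead, though not by enough on every measure for a firm call. The forecast that the path would run in one stage holds: along the path the bonds change in one stage.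

We look once more at C5-C1 and C5-C8. 74% into the stretch of the path in which the bonds change, the electronic energy at B3LYP-D3(BJ)/def2-SVP in the gas phase stands at 18.2 kcal/mol below the complex of the two partners; C5-C1 is 2.10 Å long (bond order 0.74), C5-C8 is 1.52 Å long (0.95). At 74% of that stretch the path is not yet at its end: the energy there lies 49.3 kcal/mol above the minimum at the product end of the path. The calculation gives a reaction energy of -67.5 kcal/mol in electronic energy between the minima at the two ends of the path at B3LYP-D3(BJ)/def2-SVP in the gas phase.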